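How high is the barrier of the step `COc1ccccc1[C:1]1=[C:2](C)[CH2:7]C[CH2:3]1>>COc1ccccc1[C:1]1=[CH:3]C[CH:7]=[C:2]1C.[H][H]`, and how does that number depend on the way it is counted?

H7-H3 has to form, while H7-C7 and C3-H3 have to break. H7 is bonded to C7 and H3 to C3. These two carbons are joined through one methylene carbon of the ring. The double bond of the reactant lies between C1 and C2. C1 bears the ortho-methoxyphenyl group, and C2 bears the methyl group. As drawn, C2-C1 drops to a single bond, C7-C2 rises to a double bond and C1-C3 rises to a double bond. The product ring therefore carries two double bonds, and one molecule of dihydrogen leaves. The step drawn here, read from left to right, is a loss of dihydrogen from a five-membered ring (a 1,4-elimination across the ring).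

Four questions stand open. From which minimum is the barrier counted? How far does the number move from one level to the next on the same geometries? What does a continuum medium do to it? And where does the step lead in energy?

Unless something else is named, an energy here is an electronic energy at ωB97M-V/def2-TZVP on geometries from B3LYP-D3(BJ)/def2-SVP in the gas phase and a barrier is counted from the reactant at its lowest located minimum. The step faces a barrier that comes to 65.5 kcal/mol above the reactant at its lowest located minimum, in electronic energy at ωB97M-V/def2-TZVP//B3LYP-D3(BJ)/def2-SVP in the gas phase.

The path has a starting point of its own, the minimum at its reactant end, and a second count runs from there. That count gives a barrier that comes to 65.5 kcal/mol above the minimum at the reactant end of the path, in electronic energy at ωB97M-V/def2-TZVP//B3LYP-D3(BJ)/def2-SVP in the gas phase.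

Now the level. The geometries stay, and the method for the energy changes. Level after level on the same structures (the saddle point and the minima on both sides, from B3LYP-D3(BJ)/def2-SVP), the barrier in electronic energy above the reactant at its lowest located minimum in the gas phase reads 61.4 kcal/mol at B3LYP-D3(BJ)/def2-SVP, 62.0 kcal/mol at PBE0-D3(BJ)/def2-SVP, 67.2 kcal/mol at ωB97X-D/def2-TZVP and 65.5 kcal/mol at ωB97M-V/def2-TZVP. Each value can be set against the level of the geometry itself. For the first comparison, in electronic energy in the gas phase, the change from B3LYP-D3(BJ)/def2-SVP to PBE0-D3(BJ)/def2-SVP//B3LYP-D3(BJ)/def2-SVP moves the barrier, counted from the reactant at its lowest located minimum, by 0.6 kcal/mol: the two values count as about the same. For the second, in electronic energy in the gas phase, the change from B3LYP-D3(BJ)/def2-SVP to ωB97X-D/def2-TZVP//B3LYP-D3(BJ)/def2-SVP raises the barrier, counted from the reactant at its lowest located minimum, by 5.8 kcal/mol.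

Last comes the medium, with four continuum treatments on hand. In the first, at B3LYP-D3(BJ)/def2-SVP, in electronic energy, a conductor-like polarizable continuum model of acetonitrile in place of the gas phase moves the barrier, counted from the reactant at its lowest located minimum, by 0.8 kcal/mol: the two values count as about the same. In the second, at B3LYP-D3(BJ)/def2-SVP, in electronic energy, the SMD (solvation model based on density) continuum model of acetonitrile in place of the gas phase moves the barrier, counted from the reactant at its lowest located minimum, by 0.5 kcal/mol: the two values count as about the same. In the third, at B3LYP-D3(BJ)/def2-SVP, in electronic energy, a conductor-like polarizable continuum model of toluene in place of the gas phase moves the barrier, counted from the reactant at its lowest located minimum, by 0.4 kcal/mol: the two values count as about the same. In the fourth, at B3LYP-D3(BJ)/def2-SVP, in electronic energy, the SMD (solvation model based on density) continuum model of toluene in place of the gas phase moves the barrier, counted from the reactant at its lowest located minimum, by 0.0 kcal/mol: the two values count as about the same.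

The remaining question is where the step leads. The step has a reaction energy of 32.1 kcal/mol between the minima at the two ends of the path, in electronic energy at B3LYP-D3(BJ)/def2-SVP in the gas phase. It has a reaction energy of 32.7 kcal/mol between the minima at the two ends of the path, in electronic energy at ωB97M-V/def2-TZVP//B3LYP-D3(BJ)/def2-SVP in the gas phase.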